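The methyl member is `C/[N+:10]([CH2-:8])=[CH:9]/[C:4](C)=O.C[CH:1]=[CH2:3]>>C[N:10]1[CH2:8][C@@H:1](C)[CH2:3][C@H:9]1[C:4](C)=O`, and the methoxycarbonyloxy member is `C/[N+:10]([CH2-:8])=[CH:9]/[C:4](C)=[O:2].COC(=O)O[CH:1]=[CH2:3]>>COC(=O)O[C@@H:1]1[CH2:8][N:10](C)[C@H:9]([C:4](C)=[O:2])[CH2:3]1`. The two reactions shown share their class: either one, taken from left to right as drawn, is a 1,3-dipolar cycloaddition of an azomethine ylide to an alkene.

Both left-hand sides hold one and the same azomethine ylide. Its N10 bears a methyl group, the methylene end C8 and a double bond to C9; the formal positive charge stands on N10 and the formal negative charge on C8, and C9 carries an acetyl group through C4. The second molecule on each left-hand side is a monosubstituted alkene, with C3 as its unsubstituted methylene end and C1 as the carbon that bears the substituent. Each right-hand side is one neutral molecule, a pyrrolidine, whose five-membered ring runs N10, C8, C1, C3, C9. Two bonds form in both reactions, C9-C3 and C8-C1. The C3-C1 double bond drops to a single bond. The double bond between N10 and C9 is gone, and so are both formal charges. The one group changed is the substituent on C1: a methyl group in the methyl member, and a methoxycarbonyloxy group, bound through an oxygen atom, in the methoxycarbonyloxy member. On the left-hand side it sits on the alkene carbon C1, on the right-hand side on the ring carbon C1: in both places, on an atom whose bonds change.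

At neither level is a structure relaxed again: reactants and products stand as optimised at B3LYP-D3(BJ)/def2-SVP; the four reaction energies are electronic energies, computed for the gas phase; right-hand side less left-hand side, taken between the separate, relaxed molecules of the two sides: that is either member's reaction energy; two reaction energies within 1.0 kcal/mol of each other are too close to call; otherwise the more negative one is named as the lower. At B3LYP-D3(BJ)/def2-SVP, -50.6 kcal/mol is computed as the reaction energy of the methyl member, -53.1 kcal/mol as that of the methoxycarbonyloxy member; the methoxycarbonyloxy member's reaction energy is the lower of the two, by 2.5 kcal/mol. The reaction energies at B3LYP-D3(BJ)/def2-TZVP are -44.0 kcal/mol (the methyl member) and -45.0 kcal/mol (the methoxycarbonyloxy member), 1.0 kcal/mol from each other: no lower member is named. Subtracting the methyl member's reaction energy from the methoxycarbonyloxy member's gives the energy of a formal exchange: the methoxycarbonyloxy member's reaction forwards, the methyl member's backwards. Between B3LYP-D3(BJ)/def2-SVP and B3LYP-D3(BJ)/def2-TZVP the shifts in reaction energy are +6.6 kcal/mol for the methyl member, +8.1 kcal/mol for the methoxycarbonyloxy member; the difference was -2.5 kcal/mol and becomes -1.0 kcal/mol: a change of 1.5 kcal/mol. The count for this class covers 603 pairs built from 487 reactions: a pair's difference changes by a median of 0.5 kcal/mol, against 6.9 kcal/mol for a reaction energy alone, both as sizes; in eight pairs out of ten the change is 1.1 kcal/mol or less; for the 488 pairs that can be ranked at B3LYP-D3(BJ)/def2-SVP, the ranking at B3LYP-D3(BJ)/def2-TZVP is the same in 441, reversed in none and too close to call in 47; this pair was itself counted for the class. Given a further pair from this class, take the difference at B3LYP-D3(BJ)/def2-TZVP to be its value at B3LYP-D3(BJ)/def2-SVP: within 1.1 kcal/mol of that value eight times out of ten; the ranking is kept in 441 of 488 ranked pairs; for a single reaction energy the median shift is 6.9 kcal/mol: at least twice a difference's 0.5 kcal/mol; agreement between the two settings is counted; the accuracy of either level is a separate matter. In this pair the difference changes by 1.5 kcal/mol, outside the rule's 1.1 kcal/mol; the ranking that can be given at B3LYP-D3(BJ)/def2-SVP, with the methoxycarbonyloxy member lower, is too close to call at B3LYP-D3(BJ)/def2-TZVP.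

How often such an estimate holds was counted on some computed cases of the class; for further cases it may hold less often.

The reaction energies are better taken from ωB97M-V/def2-TZVP, which on the same geometries gives -56.9 kcal/mol for the methyl member and -58.7 kcal/mol for the methoxycarbonyloxy member.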